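`F[C:8]([CH:4]=[CH2:7])=[CH2:9].C/[N:5]=[CH:2]/c1ccncc1`

In all four members the imine carbon C2 bears one hydrogen and the group that varies, and the imine nitrogen N5 bears a methyl group. The partner is always the same diene, `[CH2:7]=[CH:4][C:8](=[CH2:9])F`, with a fluorine on its inner carbon C8. Drawn for the 4-pyridyl member, the reaction is `F[C:8]([CH:4]=[CH2:7])=[CH2:9].C/[N:5]=[CH:2]/c1ccncc1>>C[N:5]1[CH2:9][C:8](F)=[CH:4][CH2:7][C@H:2]1c1ccncc1`. Two bonds form in every member, C7-C2 and C9-N5. At the transition state the reacting atoms form a ring of six atoms. In the drawn product C4-C8 rises to a double bond, C7-C4 drops to a single bond, C8-C9 drops to a single bond and C2-N5 drops to a single bond. The fluorine stays on C8, and N5 ends bonded to three carbons: its methyl group, C2 and C9.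

The group that varies sits directly on C2, an atom of the new C7-C2 bond, and one bond away from N5. The 4-pyridyl member, `C/[N:5]=[CH:2]/c1ccncc1`, links C2 to a pyridine ring through the ring carbon opposite the ring nitrogen, which stands four bonds from C2. The 1,3-dioxolan-2-yl member, `C/[N:5]=[CH:2]/C1OCCO1`, links C2 to a saturated five-membered ring through the carbon that bears both ring oxygens. The cyclopropyl member, `C/[N:5]=[CH:2]/C1CC1`, links C2 to a three-membered carbon ring, and the ethyl member, `CC/[CH:2]=[N:5]/C`, links it to an open chain of two carbons. Three of the groups are thus rings and one is a chain. In a second grouping, the 4-pyridyl and 1,3-dioxolan-2-yl groups contain nitrogen or oxygen, whereas the cyclopropyl and ethyl groups contain carbon and hydrogen alone. The 4-pyridyl group is also the one that joins C2 to an unsaturated carbon.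

The forecaster reasoned that the barrier should depend mainly on how electron-poor the imine double bond would be. The forecaster expected that the 4-pyridyl group would give the lowest barrier, since its ring nitrogen would pull density out of the imine through conjugation. The forecaster argued that the 1,3-dioxolan-2-yl group would withdraw inductively without conjugation and should come second. The cyclopropyl group was thought to enrich the imine as a weak donor and to raise the barrier relative to those two. The forecaster judged that the ethyl group would make the imine the poorest acceptor of the four and would give the highest barrier.

How high is each climb? What follows is electronic energy at ωB97M-V/def2-TZVP on geometries from B3LYP-D3(BJ)/def2-SVP in the gas phase, with each barrier counted from the separated molecules, wherever nothing else is named. The blind forecast that the barriers would rise in the order the 4-pyridyl member, the 1,3-dioxolan-2-yl member, the cyclopropyl member and the ethyl member does not hold: in rising order of the barrier in electronic energy above the separated molecules at ωB97M-V/def2-TZVP//B3LYP-D3(BJ)/def2-SVP in the gas phase: the 1,3-dioxolan-2-yl member, 23.1 kcal/mol; the 4-pyridyl member, 24.8 kcal/mol; the ethyl member, 26.9 kcal/mol, and the cyclopropyl member, 27.9 kcal/mol, about the same. The spread amounts to a range of 4.8 kcal/mol between the lowest and the highest value of the barrier in electronic energy above the separated molecules at ωB97M-V/def2-TZVP//B3LYP-D3(BJ)/def2-SVP in the gas phase in the series.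

Which other quantities change from member to member? One is the reaction energy. In rising order of the reaction energy in electronic energy between the separate, relaxed molecules of the two sides at ωB97M-V/def2-TZVP//B3LYP-D3(BJ)/def2-SVP in the gas phase: the 1,3-dioxolan-2-yl member, -34.8 kcal/mol; the cyclopropyl member, -32.1 kcal/mol, and the 4-pyridyl member, -32.0 kcal/mol, and the ethyl member, -31.7 kcal/mol, about the same.

A second question concerns the saddle point itself. The bond orders are of Wiberg's kind, in the IAO basis, at B3LYP-D3(BJ)/def2-SVP. The transition state is early in all four members. On average the two forming bonds stand at 37% of their change in bond order at the transition state of the 4-pyridyl member, and on average the two forming bonds stand at 39% of their change in bond order at the transition state of the 1,3-dioxolan-2-yl member. For the remaining pair, on average the two forming bonds stand at 39% of their change in bond order at the transition state of the cyclopropyl member, and on average the two forming bonds stand at 39% of their change in bond order at the transition state of the ethyl member.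

The two forming bonds can also be taken one at a time. In rising order of the length of C7-C2 at the transition state: the 1,3-dioxolan-2-yl member, 2.26 Å; the ethyl member, 2.34 Å; the cyclopropyl member, 2.59 Å; the 4-pyridyl member, 2.70 Å. Does the C7-C2 distance go along with the barrier in this group? Among the four members, in three of the five pairs that differ in both, the lower barrier in electronic energy above the separated molecules at ωB97M-V/def2-TZVP//B3LYP-D3(BJ)/def2-SVP in the gas phase goes with the shorter C7-C2 distance at the transition state, in the other two with the longer: the two do not go one way together. The other forming bond is C9-N5. In rising order of the length of C9-N5 at the transition state: the 4-pyridyl member, 1.83 Å, and the cyclopropyl member, 1.83 Å, about the same; the ethyl member, 1.97 Å; the 1,3-dioxolan-2-yl member, 2.05 Å.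

How evenly do the two bonds change at the transition state? In rising order of the synchronicity at the transition state: the 4-pyridyl member, 0.52; the cyclopropyl member, 0.60; the ethyl member, 0.82; the 1,3-dioxolan-2-yl member, 0.92. At the transition state of the 4-pyridyl member, C9-N5 is further along than C7-C2, and at the transition state of the cyclopropyl member, C9-N5 is further along than C7-C2.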